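Let us begin with what is on the board: `CC(C)/[CH:5]=[S+:9]/[O-:3].C/[CH:7]=[CH:4]\C=O>>CC(C)[C@H:5]1[S:9][O:3][C@H:7](C)[C@@H:4]1C=O`. On the left, C5 carries an isopropyl group and is double-bonded to S9, and S9 carries O3, the atom with the negative charge. In the other molecule, C7 bears a methyl group, C4 bears the aldehyde group, and a double bond joins the two. We draw the new bonds C5-C4 and O3-C7, and the product closes a ring of five atoms: C5, S9, O3, C7 and C4. Meanwhile C5-S9 drops to a single bond, and C4-C7 drops to a single bond. The step drawn here, read from left to right, is a 1,3-dipolar cycloaddition of a sulfine (a thiocarbonyl oxide) to an alkene.

What height should we write beside this arrow? The forecaster pictured a fairly reactive dipole meeting an activated alkene. The forecaster reasoned that the isopropyl group on C5 and the methyl group on C7 should raise the climb somewhat. And the energy of the whole step? The forecaster reasoned that two pi bonds would be traded for two new single bonds, a carbon-carbon bond and a carbon-oxygen bond. It concluded that the exchange should run downhill. It expected the gain to be tempered by a weak sulfur-oxygen single bond in the ring, and it expected the same from the lost charge separation of the sulfine and the lost conjugation of the aldehyde.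

First we fix our terms: unless something else is named, an energy here is an electronic energy at ωB97M-V/def2-TZVP on geometries from B3LYP-D3(BJ)/def2-SVP in the gas phase, and a barrier is counted from the separated molecules. For the climb to the saddle point, the calculation finds a barrier of 14.3 kcal/mol in electronic energy above the separated molecules at ωB97M-V/def2-TZVP//B3LYP-D3(BJ)/def2-SVP in the gas phase. On the height of that saddle point: the blind forecast of 19.0 kcal/mol for the barrier in electronic energy above the separated molecules at ωB97M-V/def2-TZVP//B3LYP-D3(BJ)/def2-SVP in the gas phase was 4.7 kcal/mol too high.

The separated molecules are one of two zeros on our board. We can also count from the reactant end of the path. The same saddle point then carries a barrier of 21.4 kcal/mol in electronic energy above the complex of the two partners at ωB97M-V/def2-TZVP//B3LYP-D3(BJ)/def2-SVP in the gas phase. We can put the same question to the method that made the geometries. Counted from the complex of the two partners the barrier in electronic energy at B3LYP-D3(BJ)/def2-SVP in the gas phase is 10.1 kcal/mol higher than counted from the separated molecules. The depth of the complex is no sharp number here: in a double-zeta basis close partners borrow each other's basis functions, and that lowers both the complex and the transition state by a few kcal/mol against the separated molecules.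

Now we leave every structure where it is and change only the method. With the saddle point and the minima on both sides kept as optimised at B3LYP-D3(BJ)/def2-SVP, the barrier in electronic energy above the separated molecules in the gas phase comes to 3.7 kcal/mol at B3LYP-D3(BJ)/def2-SVP, 4.3 kcal/mol at B3LYP-D3(BJ)/6-31G(d), 7.4 kcal/mol at M06-2X/6-311+G(d,p), 3.3 kcal/mol at PBE0-D3(BJ)/def2-SVP and 14.3 kcal/mol at ωB97M-V/def2-TZVP. We take the changes of method one at a time. In electronic energy in the gas phase, the change from B3LYP-D3(BJ)/def2-SVP to B3LYP-D3(BJ)/6-31G(d)//B3LYP-D3(BJ)/def2-SVP moves the barrier, counted from the separated molecules, by 0.6 kcal/mol, which counts as about the same. Next, in electronic energy in the gas phase, the change from B3LYP-D3(BJ)/def2-SVP to PBE0-D3(BJ)/def2-SVP//B3LYP-D3(BJ)/def2-SVP moves the barrier, counted from the separated molecules, by 0.5 kcal/mol, which counts as about the same. Then, in electronic energy in the gas phase, the change from B3LYP-D3(BJ)/def2-SVP to M06-2X/6-311+G(d,p)//B3LYP-D3(BJ)/def2-SVP raises the barrier, counted from the separated molecules, by 3.7 kcal/mol.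

Last we wrap the molecules in a continuum, with two models for each of two media. Going from the gas phase to a conductor-like polarizable continuum model of toluene at B3LYP-D3(BJ)/def2-SVP, in electronic energy, raises the barrier, counted from the separated molecules, by 1.3 kcal/mol, and going from the gas phase to the SMD (solvation model based on density) continuum model of toluene at B3LYP-D3(BJ)/def2-SVP, in electronic energy, raises the barrier, counted from the separated molecules, by 1.7 kcal/mol. Going from the gas phase to a conductor-like polarizable continuum model of acetonitrile at B3LYP-D3(BJ)/def2-SVP, in electronic energy, raises the barrier, counted from the separated molecules, by 2.5 kcal/mol, and going from the gas phase to the SMD (solvation model based on density) continuum model of acetonitrile at B3LYP-D3(BJ)/def2-SVP, in electronic energy, raises the barrier, counted from the separated molecules, by 2.2 kcal/mol.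

That leaves the place where the arrow ends. The path has a reaction energy of -28.4 kcal/mol in electronic energy between the minima at the two ends of the path at ωB97M-V/def2-TZVP//B3LYP-D3(BJ)/def2-SVP in the gas phase. The path also has a reaction energy of -31.4 kcal/mol in electronic energy between the minima at the two ends of the path at B3LYP-D3(BJ)/def2-SVP in the gas phase. The step has a reaction energy of -34.8 kcal/mol in electronic energy between the separate, relaxed molecules of the two sides at ωB97M-V/def2-TZVP//B3LYP-D3(BJ)/def2-SVP in the gas phase. The blind forecast of -25.0 kcal/mol for the reaction energy in electronic energy between the separate, relaxed molecules of the two sides at ωB97M-V/def2-TZVP//B3LYP-D3(BJ)/def2-SVP in the gas phase was 9.8 kcal/mol too high.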